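On both sides of the step every atom keeps its bonded neighbours, and start and end are drawn alike. Both geometries and energies come from a neural network potential named OrbMol v2. We begin on the board with `c1c[c:4]([c:6]([cH:7]n1)-[c:1]1[cH:3]cnn2c(-c3ccccc3)cc[c:5]12)[CH3:2]`, case A, whose axis C6-C1 ties a six-membered ring holding one ring nitrogen to a pair of fused rings, one five-membered and one six-membered, with a phenyl ring out on the five-membered member. Two nitrogens of the fused pair sit side by side, and one of them is shared by both rings. Of the four atoms beside the axis of case A, C7 bears a hydrogen, C4 bears a methyl group, C3 bears a hydrogen and C5 belongs to a fused ring. Next we put up `c1[cH:13][c:11]([c:12]2ncc(-c3ccccc3)n2n1)-[c:16]1[c:15](ccn[cH:9]1)[CH3:10]`, case B, where C16-C11 ties another six-membered ring with one ring nitrogen to a fused pair, and here the five-membered ring carries a nitrogen bonded to C12 and a phenyl ring further along. In the pendant ring, the nitrogen is bonded to C9, one atom out from the axis. Around C16-C11 of case B, C12 belongs to a fused ring, C13 bears a hydrogen, C15 bears a methyl group and C9 bears a hydrogen. Then comes `c1cc2cc[cH:19][c:21](-[c:20]3[cH:18]c(c(=O)c(c[c:24]3[CH3:17])O)O)[c:23]2cc1`, case C, where C20-C21 ties a seven-membered ring, bearing a carbonyl group between two carbons with hydroxyl groups, to a naphthalene unit of two fused six-membered rings. Of the four atoms beside the axis of case C, C18 bears a hydrogen, C24 bears a methyl group, C19 bears a hydrogen and C23 belongs to a fused ring. Each shows a rotation about the bond that joins two aromatic rings, through the flat form. How do the barriers rank across the set?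

We take the rings one axis at a time and track the atoms that meet at the crossing. Going through the plane brings C4 of case A past C3 and C7 past C5. The twist about C6-C1 of case A moves from about 60° through 1° at the top of the barrier to about 65°. Where C4 of case A passes C3, the nearest approach is H2···H3 at 1.94 Å. The second axis takes the same walk, with the pendant ring turning against the fused pair. Going through the plane brings C15 of case B past C13 and C9 past C12. The twist of one ring against the other of case B goes from about 50° in the starting form to 0° at the top of the barrier and to about 55° in the final form. Where C15 of case B passes C13, H10···H13 closes to 1.97 Å at the top of the barrier. The seven-membered ring takes the last walk, with the naphthalene unit swinging against it. At the top of the barrier C24 of case C faces C19 and C18 faces C23. The angle between the two ring planes of case C is about 80° in the starting form, 7° at the top of the barrier and about 85° in the final form. Where C24 of case C passes C19, H17···H19 closes to 2.00 Å at the top of the barrier.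

Now we write the numbers beside the geometries. The scale is gas-phase electronic energy, from the first minimum. We find a 6.4 kcal/mol barrier for case B and a saddle point 12.0 kcal/mol above the start for case A. For the last axis we write down a saddle point 26.7 kcal/mol above the start for case C. Each barrier comes from one starting conformer only. We note the end points too. The end minus the start of case A is 0.1 kcal/mol, too little to call one the lower. The end minus the start of case B is 0.1 kcal/mol, too little to call one the lower. The end of case C lies at 0.1 kcal/mol against the start, which counts as level. The ladder now goes on the board. Ranked by rising barrier: case B, case A, case C. Our drawings also carry a phenyl ring, ring nitrogens and hydroxyl groups out at their edges. The molecules differ in more than the groups beside the axis. The numbers on the board carry their origin with them. The potential imitates ωB97M-V with def2-TZVPD. Our last note concerns the route drawn for each axis. One transition state was found for each molecule, and others may exist.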